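What can be said about the barrier of a reaction before anything is computed for the molecule itself? The starting point is the drawing. The reactant `C#C[CH2:9][N:7]=[C:5](C)[CH3:3]` is an imine: N7 is doubly bonded to C5, and C5 carries two carbon substituents, one of them C3. On its other side N7 is singly bonded to C9, which bears the hydrogen H9 and an ethynyl group. The products are `C#C[CH:9]=[N+:7]=[C-:5]C` and `[CH4:3]`. Reading the one side against the other gives the bonds that change. C3-C5 breaks, and C3 leaves the imine carbon. C9-H9 breaks, and C3-H9 forms, so that the departing carbon takes up H9 and leaves as methane. In the drawn product C9-N7 rises to a double bond, N7 bears a formal positive charge and C5 a formal negative one. One molecule thus becomes two in a single step.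

To which set of computed reactions does this change of bonds belong? The class is defined by the bonds that form, break and change their bond order (C3-H9 forms, C3-C5 and C9-H9 break, and C9-N7 changes its bond order), by one reactant molecule and by the RGD1 data set, computed anew at B3LYP-D3(BJ)/def2-SVP; nothing else is shared by rule. The numbers of the class are counted over 43 of the reactions of this class from the RGD1 data set that we have computed anew, each with a path of our own that joins its two ends.

The geometry of the saddle point comes next. How long is the forming bond to hydrogen among those transition states? The count gives a median C3-H9 length of 1.47 Å at the transition states of the class, framed by a 10th-percentile C3-H9 length of 1.31 Å and a 90th-percentile C3-H9 length of 1.53 Å. What do these statistics say for the present imine, and where does its own saddle point lie? For the forming bond, the class card's estimate of 1.47 Å for C3-H9 at the transition state, made without this reaction, came out 0.10 Å too long. For the carbon-carbon bond, the class card's estimate of 2.61 Å for C3-C5 at the transition state, made without this reaction, came out 0.36 Å too long. For the bond from which the hydrogen departs, the class card's estimate of 1.35 Å for C9-H9 at the transition state, made without this reaction, came out 0.10 Å too short. The optimised saddle point itself has lengths of 1.37 Å for C3-H9 and 2.25 Å for C3-C5 and 1.45 Å for C9-H9 at the transition state. As for its place on the path, the saddle point is central.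

Only now do the energies enter, and a convention is needed for them: what follows is electronic energy at ωB97M-V/def2-TZVP on geometries from B3LYP-D3(BJ)/def2-SVP in the gas phase wherever nothing else is named, with each barrier counted from the minimum at the reactant end of the path. How high do barriers run among the counted reactions? The anchor is a median barrier of the class of 83.9 kcal/mol in electronic energy above the minimum at the reactant end of the path, and the upper part of the distribution is marked by a 90th-percentile barrier of the class of 90.5 kcal/mol. The products of the counted reactions lie at a median reaction energy of the class of 50.2 kcal/mol in electronic energy. How does this carry over to the present case? Here the class card's estimate of 83.9 kcal/mol for the barrier in electronic energy above the minimum at the reactant end of the path at ωB97M-V/def2-TZVP//B3LYP-D3(BJ)/def2-SVP in the gas phase, made without this reaction, came out 4.1 kcal/mol too low. How reliable is such a transfer over the whole count? The test of the procedure yields a mean absolute error of 5.2 kcal/mol for the card's own estimate of the barrier in electronic energy (the median of the other members), each member left out in turn. What remains is the calculation on the molecule itself. For the loss of methane from this imine it finds a reaction energy of 46.1 kcal/mol in electronic energy between the minima at the two ends of the path at ωB97M-V/def2-TZVP//B3LYP-D3(BJ)/def2-SVP in the gas phase. The climb to the saddle point comes out as an 88.0 kcal/mol barrier in electronic energy above the minimum at the reactant end of the path at ωB97M-V/def2-TZVP//B3LYP-D3(BJ)/def2-SVP in the gas phase.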